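`C/[CH:5]=[N+:4](/C)[O-:3].O=C1OC[CH:9]=[CH:7]1>>C[C@H:5]1[N:4](C)[O:3][C@@H:9]2COC(=O)[C@H:7]12`

`CC(=O)/[CH:5]=[N+:4](/C)[O-:3].O=C1OC[CH:9]=[CH:7]1>>CC(=O)[C@H:5]1[N:4](C)[O:3][C@@H:9]2COC(=O)[C@H:7]12`

Each of the two reactions drawn here, read from left to right, is a 1,3-dipolar cycloaddition of a nitrone to an alkene.

The single change between the two structures stands on C5 of the nitrone: the methyl member carries a methyl group there, the acetyl member an acetyl group, joined to C5 through its carbonyl carbon. Everything else is common to both reactions. Each nitrone is an open-chain dipole of three atoms, C5, N4 and O3, with a C5-N4 double bond, a positive formal charge on N4 and a negative one on O3; N4 bears a methyl group and C5 one hydrogen. The alkene partner is a five-membered unsaturated lactone whose C7-C9 double bond lies in the ring, with C7 bonded to the lactone carbonyl carbon and C9 to the ring methylene. Two bonds form, C5-C7 and O3-C9, and no bond breaks; C5-N4 and C7-C9 each drop to a single bond. The varied group thus sits on an atom that gains a bond. Each product is a neutral bicycle: a new five-membered isoxazolidine ring of O3, N4, C5, C7 and C9 shares the C7-C9 bond with the lactone ring, and C5, C7 and C9 are stereocentres as drawn.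

At 1.0 kcal/mol or less a gap counts as too close to call; the barriers are given in electronic energy, in the gas phase; either member's barrier starts from the separated molecules; one set of geometries, from B3LYP-D3(BJ)/def2-SVP, serves both levels. The members are compared by their endo transition states, and the exo ones are left out. At B3LYP-D3(BJ)/def2-SVP one finds a barrier of 4.9 kcal/mol for the methyl member and of 7.0 kcal/mol for the acetyl member; the methyl member's is the lower by 2.1 kcal/mol. For the methyl member the barrier at ωB97M-V/def2-TZVP is 10.6 kcal/mol, for the acetyl member it is 11.1 kcal/mol: the two lie 0.5 kcal/mol apart, too close to call. The methyl member's barrier moves by +5.7 kcal/mol from B3LYP-D3(BJ)/def2-SVP to ωB97M-V/def2-TZVP, the acetyl member's by +4.1 kcal/mol; the gap between the two, counted as the acetyl member's barrier less the methyl member's, changes from +2.1 kcal/mol to +0.5 kcal/mol, by 1.6 kcal/mol. Taking the counted pairs of the class together, 203 pairs of 275 reactions, the median size of a barrier's move is 5.3 kcal/mol, that of a gap's move 0.6 kcal/mol; 1.1 kcal/mol or less is the move of eight gaps in ten; among the 133 pairs with a called gap at B3LYP-D3(BJ)/def2-SVP the order is the same at ωB97M-V/def2-TZVP for 106, the other way round for none and too close to call for 27; this pair is among those counted. When a further pair of the class is taken up, the gap at ωB97M-V/def2-TZVP is estimated as the gap at B3LYP-D3(BJ)/def2-SVP, plus or minus 1.1 kcal/mol in eight cases of ten; against a gap's 0.6 kcal/mol, a barrier's own median move is 5.3 kcal/mol: twice as much or more; what is counted is what the change of level does to a pair's gap, not the error of either level. With 1.6 kcal/mol, the move of this pair's gap lies beyond the allowance of 1.1 kcal/mol; the pair's order, called at B3LYP-D3(BJ)/def2-SVP, comes too close to call at ωB97M-V/def2-TZVP.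

How often such an estimate holds was counted on some computed cases of the class; for further cases it may hold less often.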